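`O=C(Nc1c([c:3]ccn1)OC[CH:5]=[CH2:7])Nc1ccccc1`

Bonds to look at in this step: C5-C3 and C7-C5, in `O=C(Nc1c([c:3]ccn1)OC[CH:5]=[CH2:7])Nc1ccccc1>>O=C(Nc1ccccc1)Nc1c2OC[C@@H:5]([CH2:7])[c:3]2ccn1`.

C5-C3 forms. C7-C5 falls to a single bond. No bond breaks as drawn. Now the neighbours, read off the labels. C3 is the ring carbon with the open valence and carries no hydrogen. One side of it is the ring carbon that bears the ether oxygen. C5 is the inner alkene carbon of the allyl group, bonded to the methylene on that oxygen, and C7 is the terminal methylene. In the product, C7 carries the open valence and C3 and C5 are bonded, with the tether through the oxygen now part of a new ring. The urea chain, which ends in a phenyl ring, stands on the ring carbon between the oxygen-bearing carbon and the ring nitrogen, and it takes no part in the drawn bond changes.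

The change drawn is a closure of a five-membered ring by an aryl radical onto an allyl group.

Open questions for later me: how far apart are C5 and C3 in the transition state? How much has C7-C5 stretched there? What is the barrier, and where does the step finish?

Reference length: the reactant has C7-C5 of length 1.33 Å at the reactant end.

The transition state has C5-C3 at 2.30 Å in the transition state and a C7-C5 distance of 1.35 Å at the saddle point.

The product has C5-C3 at 1.52 Å in the path's last minimum and a C7-C5 distance of 1.48 Å in the path's last minimum.

Now the energies: the measure is gas-phase free energy (298 K, 1 atm, low modes treated after Grimme), from the minimum at the start of the path. The origin of the energies and structures is a neural network potential, OrbMol v2.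

This step has a 2.2 kcal/mol barrier. The path was followed from one starting conformer.

Its balance is a reaction energy of -33.2 kcal/mol between the minima at either end. The potential imitates ωB97M-V with def2-TZVPD.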